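`COC(=O)[C:1]1=[C:3](c2ccccc2F)[O:4][C:6](=[O:9])[C:7]1=[O:8]`

O4-C6 and C6-C7 have to break, and no new connection between atoms has to be made, in the reaction as drawn: `COC(=O)[C:1]1=[C:3](c2ccccc2F)[O:4][C:6](=[O:9])[C:7]1=[O:8]>>COC(=O)[C:1]([C:3](c1ccccc1F)=[O:4])=[C:7]=[O:8].[C-:6]#[O+:9]`.

The reactant `COC(=O)[C:1]1=[C:3](c2ccccc2F)[O:4][C:6](=[O:9])[C:7]1=[O:8]` is built on a five-membered ring of four carbons and one oxygen: C1, C3, O4, C6 and C7. C1 and C3 are joined by a double bond, C6 carries O9 as a carbonyl oxygen, and C7 carries O8 as a carbonyl oxygen, so two carbonyl carbons are bonded to each other in the ring. The products are the open chain `COC(=O)C(=C=O)C(=O)c1ccccc1F` and `[C-:6]#[O+:9]`, the small molecule made of C6 and O9.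

As drawn, from left to right, this step is a loss of carbon monoxide from a furan-2,3-dione to an alpha-oxoketene.

Walk round the ring from its oxygen. O4 is bonded to C3 and C6 in the reactant, and it ends up bonded to C3 alone. C6 is bonded to O4, C7 and O9, and it ends up bonded to O9 alone. That takes C6 and O9 out of the ring as a separate molecule, and the chain of C7, C1 and C3 stays joined, with O8 at one end and O4 at the other.

The remaining changes can be read off the two sides of the arrow. O4-C3 rises to a double bond, and C3 is a ketone carbon in the product. C1-C3 drops to a single bond. C7-C1 rises to a double bond, and C7 is the central carbon of the ketene unit, bonded to C1 and O8. C7-O8 is drawn as a double bond on both sides of the arrow. C6-O9 rises to a triple bond in carbon monoxide.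

Two groups sit on the reacting atoms and stay there through the step. C1 carries the methyl ester group, attached through its carbonyl carbon. C3 carries a phenyl ring with a fluorine on the ring carbon next to the point of attachment. C6 and C7 carry nothing beyond their oxygens and their neighbours in the ring. The product holds the ester and the ketone on the same carbon, C1, which is also bonded to the ketene carbon C7.

A bond's progress is the share made of its change in Wiberg bond order from end to end of the path; the energies, electronic, in the gas phase, at B3LYP-D3(BJ)/def2-SVP, count from the minimum at the reactant end of the path. This step's barrier is 28.2 kcal/mol and its reaction energy +16.2 kcal/mol. At the saddle point O4-C6 measures 2.07 Å (bond order 0.24) and C6-C7 measures 2.08 Å (bond order 0.36). 68%: so far, on the mean, the two breaking bonds have come at the saddle point; over 158 steps of the class, computed alike, the median is 69%, and the middle eight tenths run from 65% to 74%: this step lies inside that span. Of these steps the half with a reaction energy of +18.8 kcal/mol or under has its saddle points at a median of 67%, the other half at 72%: in this class the bonds have come less far at the saddle points of the less uphill steps; this step is of the less uphill half. Three classes, computed alike and ordered by their median reaction energies, each with that median and, behind it, the median of how far the bonds have come at its saddle points: 274 steps of the kind a retro-Diels-Alder loss of dinitrogen from a 3,6-dihydropyridazine to a diene: -31.5 kcal/mol, 38%; 342 steps of the kind a [2+2] cycloaddition of a ketene with a carbonyl compound to a beta-lactone: -30.7 kcal/mol, 34%; this step's own class, 158 steps: +18.8 kcal/mol, 69%. Of every 100 steps of this step's class 78 have the bond in O4-C6's place further along at the saddle point, 0 the one in C6-C7's place, and in 22 the two are level or no call can be made; in this step O4-C6 is the further along. Within 5 points of the median of this step's class: there lie eight of ten or more of its steps, and so much a next step of the class has to allow for; less far the less uphill that next step is.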